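Look at `O/[N:9]=[CH:1]\[C:4](=[O:3])[NH2:2]>>O[N:9]([CH:1]=[C:4]=[O:3])[NH2:2]`: you have to make N2-N9 and break C4-N2. Sorted by what happens to the bonds, this step stands with steps that start from one molecule, from a public data set, recomputed alike, in which likewise a nitrogen-nitrogen bond forms, a carbon-nitrogen bond breaks, a carbon-carbon single bond becomes a double bond and a carbon-nitrogen double bond becomes a single bond. The class takes in which changing bonds share an atom and leaves out all else in a structure; in size the members go up to 9 non-hydrogen atoms. What is the molecule on the left? It is an oxime and a primary amide in one chain. C4 is the amide carbon, and it carries the amino nitrogen N2, the carbonyl oxygen O3 and C1. C1 carries one hydrogen and is doubly bonded to N9, and N9 carries the hydroxyl group of the oxime. Where does the amino group go? It leaves C4 and ends up on N9: C4-N2 breaks, and the new N2-N9 bond forms between the two nitrogens. What happens along the backbone? C1-N9 drops to a single bond, and C4-C1 rises to a double bond. What do you get on the right? You get a ketene: C4 now bears only C1 and O3, and N9 now bears three single bonds, to C1, to the hydroxyl oxygen and to N2. And the saddle point? There, four of the five labelled atoms form a ring, and the other labelled atom lies outside it. On geometries from B3LYP-D3(BJ)/def2-SVP throughout: electronic energies in the gas phase, with barriers from the minimum at the reactant end of the path. +1.3 kcal/mol: by so much this step's barrier moves from B3LYP-D3(BJ)/def2-SVP, 88.1 kcal/mol, to ωB97M-V/def2-TZVP, 89.4 kcal/mol. For that change the class's median is +2.0 kcal/mol over 67 steps computed alike; eight of ten lie between -0.9 kcal/mol and +4.8 kcal/mol; this step lies inside that span. The class moves by +2.0 kcal/mol in the median, by less than its allowance; on a single step the median may help or not; for a next step computed alike expect the barrier at ωB97M-V/def2-TZVP within 2.9 kcal/mol of its barrier at B3LYP-D3(BJ)/def2-SVP plus the class's median: of the steps counted, eight of ten or more bear that out. With nothing added this step's barriers at B3LYP-D3(BJ)/def2-SVP and at ωB97M-V/def2-TZVP lie 1.3 kcal/mol apart; with the median added the sum reads 90.1 kcal/mol and misses by 0.7 kcal/mol: within the allowance. The 67 steps counted include this step.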